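What does the drawing itself settle? In `CC(C)=[C:1]=[O:8].CO[C:2](C)=[C:7]=O>>CO[C@:2]1(C)[C:1](=C(C)C)[O:8][C:7]1=O`, C2 carries a methoxy group and a methyl group and is doubly bonded to C7, which bears a terminal oxygen. C1 stands between O8 and a carbon with two methyl groups. On the right, C2-C1 forms and C7-O8 closes, while C2-C7 drops to a single bond and C1-O8 drops to a single bond. The product as drawn holds a four-membered ring.

As drawn, from left to right, this step is a [2+2] cycloaddition of two ketenes to a 4-alkylidene beta-lactone (the diketene type).

What can the structures say about the energy? The forecaster reasoned that the methoxy group on C2 should lower the barrier. It reasoned that a quaternary C2 and the two methyl groups next to C1 should work against this. For the reaction energy, the forecaster argued that two new sigma bonds should pay well, and that the four-membered ring and the quaternary centre should take back part of the gain.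

A height means nothing until its terms are fixed: unless something else is named, an energy here is an electronic energy at ωB97M-V/def2-TZVP on geometries from B3LYP-D3(BJ)/def2-SVP in the gas phase, and a barrier is counted from the separated molecules.

So how high is the saddle point? The calculation finds a barrier of 15.9 kcal/mol in electronic energy above the separated molecules at ωB97M-V/def2-TZVP//B3LYP-D3(BJ)/def2-SVP in the gas phase. On the climb, the blind forecast of 27.0 kcal/mol for the barrier in electronic energy above the separated molecules at ωB97M-V/def2-TZVP//B3LYP-D3(BJ)/def2-SVP in the gas phase came out 11.1 kcal/mol too high.

That figure leaves the vibrations aside, so a sceptic asks what they change. With zero-point motion the calculation has a barrier of 17.0 kcal/mol in electronic energy with zero-point energy above the separated molecules at ωB97M-V/def2-TZVP//B3LYP-D3(BJ)/def2-SVP in the gas phase. The next kind of energy brings a barrier of 16.3 kcal/mol in enthalpy above the separated molecules at ωB97M-V/def2-TZVP//B3LYP-D3(BJ)/def2-SVP in the gas phase.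

The kind after that brings a barrier of 30.1 kcal/mol in free energy (harmonic, 1 atm) above the separated molecules at ωB97M-V/def2-TZVP//B3LYP-D3(BJ)/def2-SVP in the gas phase. The free energy of activation is the cost in free energy of reaching the transition state from the state it is counted from, the quantity that enters a rate. Does the handling of the soft vibrations matter? Treated differently, they give a barrier of 30.5 kcal/mol in free energy (low modes after Grimme, 1 atm) above the separated molecules at ωB97M-V/def2-TZVP//B3LYP-D3(BJ)/def2-SVP in the gas phase. The standard state is the remaining choice, and it leaves a barrier of 28.2 kcal/mol in free energy (harmonic, 1 M) above the separated molecules at ωB97M-V/def2-TZVP//B3LYP-D3(BJ)/def2-SVP in the gas phase and a barrier of 28.6 kcal/mol in free energy (low modes after Grimme, 1 M) above the separated molecules at ωB97M-V/def2-TZVP//B3LYP-D3(BJ)/def2-SVP in the gas phase.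

One question is still open: where does the count begin? There is a second start for the count. From it the calculation has a barrier of 19.9 kcal/mol in electronic energy above the complex of the two partners at ωB97M-V/def2-TZVP//B3LYP-D3(BJ)/def2-SVP in the gas phase. That start is the minimum that the two ketenes form on the way to the saddle point. With the soft vibrations and the standard state handled as before, the same start carries a barrier of 22.5 kcal/mol in free energy (low modes after Grimme, 1 M) above the complex of the two partners at ωB97M-V/def2-TZVP//B3LYP-D3(BJ)/def2-SVP in the gas phase.

How far apart do the two zeros lie?

Counted from the complex of the two partners the barrier in electronic energy at B3LYP-D3(BJ)/def2-SVP in the gas phase is 5.7 kcal/mol higher than counted from the separated molecules. Keep basis-set superposition in mind: with a double-zeta basis, partners that sit close use each other's basis functions, so the complex and the saddle point both come out a few kcal/mol too low relative to the separated molecules.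

Where does the step lead? The calculation places the product at a -41.7 kcal/mol reaction energy in electronic energy between the minima at the two ends of the path at ωB97M-V/def2-TZVP//B3LYP-D3(BJ)/def2-SVP in the gas phase. The geometry method on its own assigns a -38.2 kcal/mol reaction energy in electronic energy between the minima at the two ends of the path at B3LYP-D3(BJ)/def2-SVP in the gas phase. A further count of the same change is a -45.7 kcal/mol reaction energy in electronic energy between the separate, relaxed molecules of the two sides at ωB97M-V/def2-TZVP//B3LYP-D3(BJ)/def2-SVP in the gas phase. The blind forecast of -24.0 kcal/mol for the reaction energy in electronic energy between the separate, relaxed molecules of the two sides at ωB97M-V/def2-TZVP//B3LYP-D3(BJ)/def2-SVP in the gas phase came out 21.7 kcal/mol too high.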